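A: The forecaster had the drawn structures, the bonds that change, the level and the medium to go on, and it had no number from the calculation. The step as drawn is `C[C:9](=O)[C@:5]1(C)[CH:3]=[CH:1][C:7](C(F)(F)F)=[CH:2]1>>C[C:9](=O)[C@@H:2]1[C:5](C)=[CH:3][CH:1]=[C:7]1C(F)(F)F`.

B: What can anyone read off that drawing?

A: A five-membered ring of C5, C3, C1, C7 and C2. C5 is quaternary: it carries a methyl group and the acetyl group, whose carbonyl carbon is C9. C7 carries the trifluoromethyl group. C2 stands between C5 and C7 and carries a hydrogen. The ring of the reactant has two double bonds, C1-C3 and C2-C7, joined by the single bond C7-C1.

B: And which bonds have to change?

A: C9-C5 breaks and C9-C2 forms. In the ring, C5-C3 rises to a double bond and C7-C1 rises to a double bond, while C2-C7 drops to a single bond and C1-C3 drops to a single bond. In the product C2 bears the acetyl group and its hydrogen, and C5 keeps the methyl group. The carbon-oxygen bond of the acetyl group is drawn alike on both sides.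

A: As drawn, from left to right, this step is a [1,5]-sigmatropic shift of an acyl group around a cyclopentadiene ring.

B: What did the forecaster make of the barrier from that?

A: The forecaster reasoned that the carbonyl could accept electron density from the diene at the transition state. The forecaster concluded that this would lower the barrier.

B: And the look of the transition state?

A: The forecaster judged the reactant to be the costlier end, mistakenly picturing the quaternary C5 as pulled out of the ring plane, though a cyclopentadiene ring is essentially flat. It expected the product to gain from a trigonal C5 whose methyl group would be in conjugation. It mistakenly expected the trifluoromethyl group to be conjugated with the diene as well, though that group's carbon, like the methyl's, is saturated and allows at most hyperconjugation. The forecaster concluded that the step should be distinctly exothermic, and it reasoned that this would push the transition state toward the reactant side.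

B: What would that mean for the two bonds that carry the shift?

A: C9-C5 should be stretched to a moderate degree, and C9-C2 should still be fairly long. The forecaster concluded that the transition state would be early. The forecaster guessed one figure for the barrier and one for each of those two lengths.

B: Now the calculation. What is the yardstick for its energies?

A: Barriers are counted from the reactant at its lowest located minimum; unless something else is named they are given in electronic energy with zero-point energy, in the gas phase, at ωB97M-V/def2-TZVP//B3LYP-D3(BJ)/def2-SVP.

B: Where do the two sides of the step lie?

A: The step as a whole comes with a reaction energy of -3.4 kcal/mol in electronic energy with zero-point energy between the separate, relaxed molecules of the two sides at ωB97M-V/def2-TZVP//B3LYP-D3(BJ)/def2-SVP in the gas phase.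

B: And the climb on the way there?

A: The path passes over a barrier of 26.1 kcal/mol in electronic energy with zero-point energy above the reactant at its lowest located minimum at ωB97M-V/def2-TZVP//B3LYP-D3(BJ)/def2-SVP in the gas phase. The blind forecast of 17.0 kcal/mol for the barrier in electronic energy with zero-point energy above the reactant at its lowest located minimum at ωB97M-V/def2-TZVP//B3LYP-D3(BJ)/def2-SVP in the gas phase was 9.1 kcal/mol too low.

B: Take the bond that breaks.

A: The path opens with C9-C5 measuring 1.55 Å at the reactant end of the path, and the optimised saddle point has C9-C5 measuring 2.00 Å at the transition state. The forecast of 2.02 Å for C9-C5 was 0.02 Å too long, which counts as a hit.

B: And the bond that forms?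

A: Its final value is C9-C2 measuring 1.55 Å at the product end of the path, and the saddle point has C9-C2 measuring 2.00 Å at the transition state. The forecast of 2.20 Å for C9-C2 was 0.20 Å too long.

B: What else describes that structure?

A: The bond orders are of Wiberg's kind, in the IAO basis and the charges are IAO charges, at B3LYP-D3(BJ)/def2-SVP. The two bonds that carry the shift come with a C9-C2 bond order of 0.35 at the transition state and a C9-C5 bond order of 0.37. Around the ring the calculation shows a C5-C3 bond order of 1.31 and a C7-C1 bond order of 1.36. The other pair of ring bonds comes with a C2-C7 bond order of 1.36 and a C1-C3 bond order of 1.47.

B: How far has each of the two bonds come?

A: C9-C2 has covered 37% of the way to its product bond order, and C9-C5 has covered 59% of the way to its product bond order. At the transition state, C9-C2 is less advanced than C9-C5. On average the two forming and breaking bonds stand at 48% of their change in bond order at the transition state, with a synchronicity of 0.77 at the transition state.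

B: And the position of the saddle point on the path?

A: The blind forecast that the transition state would be early does not hold: this is a central transition state.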